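`CO[c:4]1o[cH:6][cH:8][cH:5]1.C[C:7](C=O)=[CH2:9]`

Look at the drawn furans first: `CO[c:4]1[cH:5][cH:8][cH:6]o1`, `Br[c:4]1[cH:5][cH:8][cH:6]o1`, `CS[c:4]1[cH:5][cH:8][cH:6]o1` and `CC[c:4]1[cH:5][cH:8][cH:6]o1`. What sits on the carbons that react? In each of them the group stands on C4, a ring carbon next to the ring oxygen, and C4 will bond to C9, the methylene end of the aldehyde `[CH2:9]=[C:7](C)C=O`. The other reacting ring carbon, C6, is also next to the oxygen and bears a hydrogen. It will bond to C7, which carries a methyl group and the formyl group.

What changes is the same in all four reactions; you can follow it in `CO[c:4]1o[cH:6][cH:8][cH:5]1.C[C:7](C=O)=[CH2:9]>>CO[C@:4]12O[C@H:6]([CH:8]=[CH:5]1)[C@:7](C)(C=O)[CH2:9]2`. C4-C9 forms and C6-C7 forms, and the reacting atoms make a ring of six atoms at the transition state. C5-C8 rises to a double bond. C4-C5 drops to a single bond, as do C8-C6 and C9-C7.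

So what differs? One group, on one reacting atom. The methoxy and methylthio groups reach C4 through oxygen or sulfur, and that atom carries a methyl group. The bromo group is one atom on C4. The ethyl group reaches C4 through a carbon.

What would you guess from these drawings alone? The forecaster reasoned that the barrier should depend on how well the furan can push electron density toward the aldehyde. The forecaster judged that the methoxy group would be the strongest donor and that its member would have the lowest barrier. The forecaster argued that sulfur would feed the ring less effectively than oxygen and that the methylthio member would come second. The forecaster thought that the ethyl group would be a weak donor and that its member would come third. The forecaster reasoned that bromine would withdraw density and that the bromo member would have the highest barrier.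

Now to the energies. Energies are given in electronic energy at ωB97M-V/def2-TZVP//B3LYP-D3(BJ)/def2-SVP in the gas phase, unless something else is named, and a barrier is counted from the separated molecules.

How high do the four barriers come out? The blind forecast that the barriers would rise in the order the methoxy member, the methylthio member, the ethyl member and the bromo member does not hold: in rising order of the barrier in electronic energy above the separated molecules at ωB97M-V/def2-TZVP//B3LYP-D3(BJ)/def2-SVP in the gas phase: the ethyl member, 20.4 kcal/mol, and the bromo member, 20.8 kcal/mol, and the methoxy member, 20.8 kcal/mol, about the same; the methylthio member, 22.0 kcal/mol. The spread comes to a range of 1.6 kcal/mol between the lowest and the highest value of the barrier in electronic energy above the separated molecules at ωB97M-V/def2-TZVP//B3LYP-D3(BJ)/def2-SVP in the gas phase in the series.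

What else moves from member to member? Take the whole reaction to begin with. In rising order of the reaction energy in electronic energy between the separate, relaxed molecules of the two sides at ωB97M-V/def2-TZVP//B3LYP-D3(BJ)/def2-SVP in the gas phase: the methoxy member, -13.6 kcal/mol, and the bromo member, -13.1 kcal/mol, about the same; the methylthio member, -10.9 kcal/mol, and the ethyl member, -10.4 kcal/mol, about the same.

Now go to the transition state and ask one thing at a time. Bond orders are Wiberg bond orders in the IAO basis and charges are IAO charges, at B3LYP-D3(BJ)/def2-SVP. Where does each structure sit on the path? The transition state is central in all four members.

And the distance at the unsubstituted ring carbon? In rising order of the length of C6-C7 at the transition state: the methoxy member, 2.39 Å; the methylthio member, 2.46 Å; the bromo member, 2.52 Å, and the ethyl member, 2.53 Å, about the same.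

What about the bond at the carbon that carries the group? You find a C4-C9 distance of 1.96 Å at the transition state of the methoxy member and a C4-C9 distance of 1.92 Å at the transition state of the methylthio member. Beside these stand a C4-C9 distance of 1.92 Å at the transition state of the bromo member and a C4-C9 distance of 1.89 Å at the transition state of the ethyl member. Compare the two bonds inside each member. C4-C9 is further along than C6-C7 at the transition state of the methoxy member, and at the transition state of the ethyl member, C4-C9 is further along than C6-C7. Turn to the remaining pair: at the transition state of the bromo member, C4-C9 is further along than C6-C7, and at the transition state of the methylthio member, C4-C9 is further along than C6-C7.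

Last, the charges, atom by atom. What do the two atoms of the C4-C9 contact carry? In rising order of the charge on C4 at the transition state: the methylthio member, 0.09 e; the bromo member, 0.13 e; the ethyl member, 0.21 e; the methoxy member, 0.38 e. On its partner atom, in rising order of the charge on C9 at the transition state: the methoxy member, -0.28 e; the ethyl member, -0.25 e, and the methylthio member, -0.25 e, and the bromo member, -0.24 e, about the same.

And at the other contact? The methoxy member has C6 with a charge of 0.04 e at the transition state of the methoxy member and C7 with a charge of -0.06 e. Set beside it, the ethyl member has C6 with a charge of 0.06 e at the transition state of the ethyl member and C7 with a charge of -0.07 e.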